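Reacting atoms first, and what sits on them. In `Clc1ccc([C:6]#[N+:4][S-:3])cc1` the reacting part is a three-atom chain: C6, N4, S3. C6 is joined to N4 by a triple bond and carries a phenyl ring, and that ring has a chlorine para to C6. N4 has the formal positive charge and is bonded to S3, the end atom, which has the formal negative charge and carries no group at all.

The partner, `c1coc([C:8]#[CH:5])c1`, is a furan with an ethynyl group on the ring carbon next to the ring oxygen. C8 is the alkyne carbon attached to the furan, and C5 is the terminal alkyne carbon, with one hydrogen and no other substituent. So one end of this triple bond has a ring on it and the other end has only hydrogen.

Written out, the whole change is `Clc1ccc([C:6]#[N+:4][S-:3])cc1.c1coc([C:8]#[CH:5])c1>>Clc1ccc(-[c:6]2[n:4][s:3][cH:5][c:8]2-c2ccco2)cc1`. Two bonds form between the molecules: C6-C8 joins the carbon end of the chain to the furan-bearing alkyne carbon, and S3-C5 joins the sulfur end to the hydrogen-bearing alkyne carbon. Nothing leaves, and every atom of both reactants is still there in the product. C6-N4 and C8-C5, each drawn as a triple bond in the reactants, are drawn as ring bonds in the product, and N4-S3 stays in place.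

The product, `Clc1ccc(-[c:6]2[n:4][s:3][cH:5][c:8]2-c2ccco2)cc1`, is an isothiazole, a five-membered ring with nitrogen and sulfur bonded to each other. Going round the ring: C6, N4, S3, C5, C8. The chlorophenyl group stays on C6, the furan stays on C8, and these two groups now sit on adjacent ring carbons. C5 keeps its hydrogen, and the chlorine and the furan ring are both carried through as drawn.

As drawn, this reaction is a 1,3-dipolar cycloaddition of a nitrile sulfide to an alkyne; a card of that class is counted over 59 such reactions that we have computed ourselves, each with a path that joins its two ends; all of them are computed here along the path that bonds the substituted carbon of the alkyne to the carbon end of the dipole, and vary in the group on the nitrile sulfide's carbon and in the group on the triple bond; the card was counted without this reaction, of which the same holds. A barrier counts from the separated molecules; all energies are electronic, at ωB97M-V/def2-TZVP//B3LYP-D3(BJ)/def2-SVP in the gas phase. From 5.0 kcal/mol to 13.3 kcal/mol run the middle eight tenths of the card's barriers; their median, 6.8 kcal/mol, is what the card estimates for this reaction. Tried on its own members, each left out in turn, the median of the others misses the calculated barrier by 3.2 kcal/mol on the mean; 37% of these estimates lie within two kcal/mol. This reaction's barrier from the calculation itself is 8.8 kcal/mol. This barrier lies inside the span in which eight of ten of the card's barriers lie. The estimate missed by 2.0 kcal/mol, too low; that is smaller than the card's mean error of 3.2 kcal/mol. At the saddle point, C6-C8: between 2.31 Å and 2.45 Å in eight of ten of the card's reactions, 2.40 Å in their median, which is the estimate, 2.39 Å in the calculation, 0.01 Å apart; S3-C5: between 2.55 Å and 2.75 Å in eight of ten of the card's reactions, 2.65 Å in their median, which is the estimate, 2.53 Å in the calculation, 0.12 Å apart. Of the two forming bonds, estimate and calculation have the same one as the longer: S3-C5. As judged by how far its bonds have changed, the saddle point is early.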